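Start with the groups at the reacting atoms, which you can read straight off the drawing: `O=[N+]([O-])c1cccc([C:10]([CH:8]=[C:2]=[O:3])=[O:9])c1.C[C:6]#[CH:4]>>C[c:6]1[o:9][c:10](-c2cccc([N+](=O)[O-])c2)[cH:8][c:2](=[O:3])[cH:4]1`. The step drawn here, read from left to right, is a [4+2] cycloaddition of an alpha-oxoketene with an alkyne to a 4H-pyran-4-one.

What sits on the left? The first molecule is the alpha-oxoketene. Its C2 is the central ketene carbon, with double bonds to O3 and to C8. C8 carries one hydrogen and links C2 to C10. C10 is a ketone carbon, double-bonded to O9, and its remaining bond goes to a benzene ring with a nitro group in the meta position. The second molecule is propyne. Its triple bond joins C4, which carries one hydrogen, to C6, which carries the methyl group.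

And on the right? You see one molecule, with a six-membered ring that runs O9, C10, C8, C2, C4, C6 and back to O9. O3 stands outside the ring, on C2. Which bonds are new? There are two: O9-C6 forms, linking the ketone oxygen to the methyl-bearing alkyne carbon, and C2-C4 forms, linking the ketene carbon to the alkyne carbon with the hydrogen. Is any bond gone? No pair of bonded atoms on the left comes apart. What you find are changes of bond order. C10-C8 rises to a double bond, O9-C10 drops to a single bond, and C8-C2 drops to a single bond. C6-C4, a triple bond on the left, is a double bond on the right.

One set of geometries, optimised at B3LYP-D3(BJ)/def2-SVP, serves both levels; all energies are electronic energies in the gas phase; reaction energies are differences between the separate, relaxed molecules of the two sides. This step's reaction energy is -57.4 kcal/mol at B3LYP/def2-SVP and -63.3 kcal/mol at B3LYP-D3(BJ)/def2-SVP, a shift of -5.9 kcal/mol. Among the 277 steps counted for this class, the median shift is -6.0 kcal/mol, with eight of ten between -7.2 kcal/mol and -4.8 kcal/mol; this step is among those counted and lies inside that span. Given a further step of the class, the estimate of the reaction energy at B3LYP-D3(BJ)/def2-SVP is the value at B3LYP/def2-SVP less 6.0 kcal/mol, with a margin of 1.2 kcal/mol, as far as that span reaches from the median; such a margin covers the move from one level to the other and says nothing of the error left at the second. Applied to this step, the rule turns -57.4 kcal/mol into -63.4 kcal/mol (less 6.0 kcal/mol), against -63.3 kcal/mol at B3LYP-D3(BJ)/def2-SVP; the two values lie 0.1 kcal/mol apart, inside the margin.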